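`C/[N+:8]([CH2-:2])=[CH:4]\C.C[CH:7]=[CH2:5]`

The ring of atoms in which the bonds change has five members, C2, N8, C4, C7 and C5, and the reaction as drawn is `C/[N+:8]([CH2-:2])=[CH:4]\C.C[CH:7]=[CH2:5]>>C[N:8]1[CH2:2][CH2:5][C@@H:7](C)[C@H:4]1C`. As drawn, from left to right, this step is a 1,3-dipolar cycloaddition of an azomethine ylide to an alkene. On the left stand two molecules: the ylide `[CH2-:2]/[N+:8](C)=[CH:4]/C`, with a positive formal charge on N8, a negative formal charge on C2 and a double bond between N8 and C4, and the alkene `[CH2:5]=[CH:7]C`, propene, with its double bond between C7 and C5. On the right stands one molecule, `C[C@@H:7]1[CH2:5][CH2:2][N:8](C)[C@@H:4]1C`, a saturated ring of five atoms, one of them nitrogen, and it carries neither formal charge. Two bonds form: C4-C7 closes between the methyl-bearing carbon of the ylide and the methyl-bearing carbon of the alkene, and C2-C5 closes between the two methylene ends. C4-N8 drops to a single bond, and C7-C5 drops to a single bond. C4, C7 and N8 each carry a methyl group, while C2 and C5 bear hydrogens alone. C4 and C7 are stereocentres in the product, and the transition state is endo, with the methyl group on C7 as reference group. A reaction energy here is the product side's energy less the reactant side's, taken between the separate, relaxed molecules of the two sides; geometries, harmonic frequencies and energies are all computed at B3LYP-D3(BJ)/def2-SVP in the gas phase; in this class two molecules become one; each species counts as an ideal gas at 1 atm, 298.15 K. A correction of +20.9 kcal/mol leads from this step's reaction energy of -71.0 kcal/mol in electronic energy to -50.1 kcal/mol in free energy. Two molecules end as one, so free motion has turned into vibration: the entropy term alone comes to +16.2 kcal/mol; the remaining +4.7 kcal/mol of the correction comes from zero-point energy and thermal enthalpy. Over 22,021 computed steps of every class in which two molecules become one (up to 28 non-hydrogen atoms), the corrections have their median at +18.1 kcal/mol; +16.1 kcal/mol to +19.7 kcal/mol holds four in five; for a step whose class is not counted, that gives: electronic reaction energy plus 18.1 kcal/mol, margin 2.0 kcal/mol. That margin comes from the classes counted, most of them cycloadditions, and does not hold for every class: many steps that join two molecules add only about 15 kcal/mol. Set apart as this class, 449 counted steps show a median correction of +18.7 kcal/mol, with +17.6 kcal/mol to +19.7 kcal/mol for four in five; this step's own correction lies over that range. The finer rule puts the reaction energy in free energy of a further step of the class at its electronic reaction energy plus 18.7 kcal/mol, margin 1.1 kcal/mol (how far that range reaches from its median); neither margin says how accurate a reaction energy is at this level: each measures the spread of the correction. This step by the coarser rule: -52.9 kcal/mol, against -50.1 kcal/mol from the calculation, a gap of 2.8 kcal/mol, outside that rule's margin of 2.0 kcal/mol. The class's rule yields -71.0 kcal/mol plus 18.7 kcal/mol, that is -52.3 kcal/mol, and leaves 2.2 kcal/mol to the computed -50.1 kcal/mol: outside the class's margin of 1.1 kcal/mol; here the class's rule comes nearer.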